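`[H]/N=N/[CH:1]=[N:9]\[H].N=[C:4](N)[NH2:8]`

Four atoms, C1, N9, C4 and N8, make up the ring in which the bonds change at the saddle point. The reaction as drawn is `[H]/N=N/[CH:1]=[N:9]\[H].N=[C:4](N)[NH2:8]>>[H]/N=N/[CH:1]([NH:9]/[C:4](N)=N/[H])[NH2:8]`. A class here gathers steps in which the same bonds change; in this step two carbon-nitrogen bonds form, a carbon-nitrogen bond breaks and a carbon-nitrogen double bond becomes a single bond; its fellow members are steps that start from two molecules, from a public data set, recomputed here. Of a structure only the changing bonds, and which of them have an atom in common, decide on membership; 10 non-hydrogen atoms is the largest member's size. One molecule, `[H]/[N:9]=[CH:1]\N=N\[H]`, is an open chain of four heavy atoms. At one end stands N9, which bears one hydrogen and is doubly bonded to C1. C1 bears one hydrogen and a single bond to a nitrogen, and that nitrogen is doubly bonded to a terminal nitrogen with one hydrogen on it. The other molecule is guanidine, `N=[C:4](N)[NH2:8]`. Its central carbon, C4, bears N8, an amino group with two hydrogens, along with another amino group and an imine nitrogen with one hydrogen. The amino group N8 changes its carbon in this step: N8-C1 forms and C4-N8 breaks. N9 takes on C4 as a new neighbour: C4-N9 forms, and C1-N9 drops to a single bond. In the product, `[H]/N=N/[CH:1]([NH2:8])[NH:9]/[C:4](N)=N/[H]`, C1 has four single bonds, to its hydrogen, N8, N9 and the nitrogen chain. N9, with one hydrogen, now links C1 to C4, and C4 bears N9, the imine nitrogen and one amino group. Both barriers count from the separated molecules, at B3LYP-D3(BJ)/def2-SVP in the gas phase, with geometries and harmonic frequencies of that level; in this class two molecules meet at the saddle point. A barrier with zero-point energy is the electronic barrier plus the change in the energy that vibrations retain at absolute zero. A correction of +1.4 kcal/mol leads from this step's barrier of 44.8 kcal/mol in electronic energy to 46.2 kcal/mol with zero-point energy. In the 102 steps counted for this class the median correction is +1.2 kcal/mol, four in five from +0.1 kcal/mol to +1.9 kcal/mol; this step's correction lies inside that range. An estimate for a further step of the class: its electronic barrier and 1.2 kcal/mol on top, give or take 1.1 kcal/mol; at least four counted steps in five bear that out. For this step the sum is 46.0 kcal/mol, the computed barrier 46.2 kcal/mol: a gap of 0.2 kcal/mol, inside the margin.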